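Student: If I quote a barrier for this azide and alkyne joining up, how does the number depend on the level I name with it?

Tutor: Start with what the drawings show. The azide is `N#CC[N:5]=[N+:1]=[N-:6]`. Its inner nitrogen N5 carries a methylene group that bears a cyano group, N1 is the central atom with the formal positive charge, and N6 is the terminal atom with the formal negative charge. The alkyne is `COC[C:3]#[CH:9]`. C3 carries a methoxymethyl group, and C9 carries only a hydrogen. In the product `COC[c:3]1[n:5](CC#N)[n:1][n:6][cH:9]1` a five-membered ring of three nitrogens and two carbons has closed. Two bonds form: N5-C3 is a new bond, and N6-C9 is a new bond. So the two substituted atoms, N5 and C3, end up as neighbours in the ring, and the cyanomethyl and methoxymethyl groups sit side by side. The triple bond of the alkyne becomes a ring bond.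

That leaves the questions you asked. How high is the saddle point above the two free molecules? What does each level say when the structures are kept as they were optimised?

A convention comes before any energy: barriers are counted from the separated molecules; unless something else is named they are given in electronic energy, in the gas phase, at B3LYP-D3(BJ)/def2-SVP. The saddle point and the minima on both sides were optimised at that level, and every other level is a single point on those structures.

For the barrier itself, keeping the structures of the saddle point and of the minima on both sides as B3LYP-D3(BJ)/def2-SVP gave them, the barrier in electronic energy above the separated molecules in the gas phase is 8.4 kcal/mol at B3LYP-D3(BJ)/def2-SVP, 15.2 kcal/mol at B3LYP/def2-SVP, 7.6 kcal/mol at B3LYP-D3(BJ)/6-31G(d), 12.9 kcal/mol at PBE0-D3(BJ)/def2-TZVP, 15.4 kcal/mol at ωB97M-V/def2-TZVP and 17.7 kcal/mol at ωB97X-D/def2-TZVP.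

The reaction energies deserve a look of their own. The geometry's own level yields a reaction energy of -79.0 kcal/mol in electronic energy between the separate, relaxed molecules of the two sides at B3LYP-D3(BJ)/def2-SVP in the gas phase. With the triple-zeta sets, one level has a reaction energy of -80.5 kcal/mol in electronic energy between the separate, relaxed molecules of the two sides at PBE0-D3(BJ)/def2-TZVP//B3LYP-D3(BJ)/def2-SVP in the gas phase. Another has a reaction energy of -77.6 kcal/mol in electronic energy between the separate, relaxed molecules of the two sides at ωB97M-V/def2-TZVP//B3LYP-D3(BJ)/def2-SVP in the gas phase. The remaining one has a reaction energy of -76.3 kcal/mol in electronic energy between the separate, relaxed molecules of the two sides at ωB97X-D/def2-TZVP//B3LYP-D3(BJ)/def2-SVP in the gas phase.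

Now the shifts against the geometry's own level, in the same order. On the dispersion term, at B3LYP-D3(BJ)/def2-SVP, in electronic energy, the D3(BJ) dispersion term lowers the barrier, counted from the separated molecules, by 6.8 kcal/mol. With the other small basis set, going from B3LYP-D3(BJ)/def2-SVP to B3LYP-D3(BJ)/6-31G(d)//B3LYP-D3(BJ)/def2-SVP, in electronic energy in the gas phase, moves the barrier, counted from the separated molecules, by 0.8 kcal/mol, which counts as about the same. Next, going from B3LYP-D3(BJ)/def2-SVP to PBE0-D3(BJ)/def2-TZVP//B3LYP-D3(BJ)/def2-SVP, in electronic energy in the gas phase, raises the barrier, counted from the separated molecules, by 4.5 kcal/mol. Then, going from B3LYP-D3(BJ)/def2-SVP to ωB97M-V/def2-TZVP//B3LYP-D3(BJ)/def2-SVP, in electronic energy in the gas phase, raises the barrier, counted from the separated molecules, by 6.9 kcal/mol. Finally, going from B3LYP-D3(BJ)/def2-SVP to ωB97X-D/def2-TZVP//B3LYP-D3(BJ)/def2-SVP, in electronic energy in the gas phase, raises the barrier, counted from the separated molecules, by 9.3 kcal/mol.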